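Nothing is taken on trust here, so begin where the two molecules still stand apart and every bond is as drawn. One partner is `Br[C:1]#[N+:7][O-:9]`: a bromine on C1, a triple bond drawn from C1 to N7, and O9 on N7, with a formal positive charge on nitrogen and a formal negative charge on oxygen. The other is `CO[C:5]1=[CH:8]CCC1=O`: a five-membered carbon ring holding a ketone, with a double bond between C5 and C8; C5 bears the methoxy group and is the neighbour of the carbonyl carbon, while C8 bears a hydrogen. The product is `CO[C@:5]12C(=O)CC[C@H:8]1[O:9][N:7]=[C:1]2Br`.

What has to happen can be read off these drawings. C1-C5 forms. O9-C8 forms. C1-N7 goes from the drawn triple bond to a double bond, and C5-C8 drops to a single bond. C1, N7, O9, C8 and C5 are then joined in a ring, so the product holds two fused rings that share C5 and C8.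

The drawings leave several things open. Is there one stage on the way or are there several? Where on the path does the transition state lie? How far have C1-C5 and O9-C8 come at a given point? How high is the barrier?

Two conventions must be fixed so that every number has a meaning: by bond order is meant the Wiberg bond order in the IAO basis, and energies are given in electronic energy at B3LYP-D3(BJ)/def2-SVP in the gas phase, unless something else is named, and a barrier is counted from the complex of the two partners.

On the number of stages, the path has a single stage. The reacting atoms form a ring of five at the transition state, and the thing to check on the climb is the pair of gaps that close this ring. The calculation finds that 26% into the stretch of the path in which the bonds change, the electronic energy at B3LYP-D3(BJ)/def2-SVP in the gas phase stands at 14.9 kcal/mol above the complex of the two partners; C1-C5 is 2.32 Å long (bond order 0.19), O9-C8 is 2.30 Å long (0.19).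

Is the top of the path close to this point? According to the computed path, the transition state comes at 33% of the stretch of the path in which the bonds change. As a verdict on its position, judged by how far the bond changes have come, the transition state is early.

What does the top cost? The path's own level yields a barrier of 15.3 kcal/mol in electronic energy above the complex of the two partners at B3LYP-D3(BJ)/def2-SVP in the gas phase. A sceptic asks for a second opinion on the same geometry, and that opinion is a barrier of 18.6 kcal/mol in electronic energy above the complex of the two partners at ωB97M-V/def2-TZVP//B3LYP-D3(BJ)/def2-SVP in the gas phase.

Beyond the top, the question is where each of the two new bonds reaches the middle of its change. For the carbon-carbon bond, C1-C5 is half changed at 52% of the stretch of the path in which the bonds change. For the oxygen-carbon bond, O9-C8 is half changed at 51% of that stretch.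

What remains is the product end, where the lengths and bond orders of the two ring-closing bonds tell how much is left to do and the energy tells where the system stands. There, 96% into the stretch of the path in which the bonds change, the electronic energy at B3LYP-D3(BJ)/def2-SVP in the gas phase stands at 23.2 kcal/mol below the complex of the two partners; C1-C5 is 1.62 Å long (bond order 0.87), O9-C8 is 1.58 Å long (0.85).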